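`C[S@:4](=[O:7])[CH2:3][CH2:5]c1cccc(F)c1>>C[S:4][OH:7].Fc1cccc([CH:5]=[CH2:3])c1`

`C[S@@:4](=[O:7])[CH2:3][CH2:5]C=O>>C[S:4][OH:7].O=C[CH:5]=[CH2:3]`

Read from left to right, both reactions drawn here are of one class: each is a sulfoxide syn elimination.

The single change between the two structures is the group on C5: a 3-fluorophenyl ring in the 3-fluorophenyl member, a formyl group in the formyl member. Each starting molecule is a methyl sulfoxide with a two-carbon chain on sulfur. S4 carries a methyl group and O7, and it is bonded to the methylene carbon C3. C3 is bonded to C5, and C5 holds H5, the hydrogen that moves. The bond changes are alike in both reactions. H5 leaves carbon and ends up on the sulfoxide oxygen: H5-C5 breaks and H5-O7 forms. C3-S4 breaks as well, which cuts the sulfur away from the chain. C5-C3 rises to a double bond, and S4-O7 drops to a single bond. The changed group sits directly on a reacting atom: C5 is the atom that loses H5 and becomes one end of the new double bond. None of the bonds inside the ring or the formyl group is made or broken. Both members give methanesulfenic acid, in which S4 keeps its methyl group and O7 now carries the former H5. The other product is the alkene: the 3-fluorophenyl member gives a styrene with the fluorine still on the ring, and the formyl member gives acrolein.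

For either member a barrier is the height above the reactant at its lowest located minimum; all barriers here are electronic energies in the gas phase; two barriers that lie 1.0 kcal/mol or less apart count as too close to call; both levels are asked on one set of geometries, optimised at B3LYP-D3(BJ)/def2-SVP.

At B3LYP-D3(BJ)/def2-SVP one finds a barrier of 23.3 kcal/mol for the 3-fluorophenyl member and of 13.7 kcal/mol for the formyl member; the gap is 9.6 kcal/mol, and the lower barrier is the formyl member's.

The barriers at B3LYP-D3(BJ)/def2-TZVP are 29.4 kcal/mol for the 3-fluorophenyl member and 19.6 kcal/mol for the formyl member: the formyl member has the lower one, by 9.8 kcal/mol.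

Between B3LYP-D3(BJ)/def2-SVP and B3LYP-D3(BJ)/def2-TZVP the two barriers move by +6.1 kcal/mol (the 3-fluorophenyl member) and +5.9 kcal/mol (the formyl member); with its sign, as the formyl member's barrier less the 3-fluorophenyl member's, the gap reads -9.6 kcal/mol and then -9.8 kcal/mol: a move of 0.2 kcal/mol.

Across 74 counted pairs of 69 reactions in this class, the median size of a barrier's move is 6.2 kcal/mol, that of a gap's move 0.7 kcal/mol; 1.5 kcal/mol or less holds for eight of ten gaps; counted over the 59 pairs whose gap is called at B3LYP-D3(BJ)/def2-SVP: the same order at B3LYP-D3(BJ)/def2-TZVP in 54, the other order in none, too close to call in 5; this pair is among those counted.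

With a further pair of the class in view, the gap at B3LYP-D3(BJ)/def2-TZVP is usually found within 1.5 kcal/mol of the gap at B3LYP-D3(BJ)/def2-SVP; a barrier by itself moves by 6.2 kcal/mol in the median, at least twice as far as a gap (0.7 kcal/mol); none of these numbers says how accurate either level is.

This pair's own move of the gap, 0.2 kcal/mol, lies within the 1.5 kcal/mol of eight in ten; and the order stands: the lower barrier is the formyl member's at B3LYP-D3(BJ)/def2-SVP and at B3LYP-D3(BJ)/def2-TZVP.

How often such an estimate holds was counted on some computed cases of the class; for further cases it may hold less often.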